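In `CN(C)C(=O)[C:6](C)=[CH2:3]`, C6 carries a methyl group and the dimethylamide group, the latter joined through its carbonyl carbon, while C3 is a methylene end with two hydrogens. The double bond C3-C6 thus has one end with two substituents and one end with none. The other molecule, `[CH:2]#[N+:4][NH-:8]`, is the parent nitrile imine, a chain of three heavy atoms: C2 holds one hydrogen and a triple bond to N4, N4 bears a formal positive charge, and N8 holds one hydrogen and a formal negative charge. Only hydrogen sits on the two ends of this chain, and all the substitution in the pair lies on C6. The chain as a whole is neutral, as is the other molecule. N4 stands between the chain ends C2 and N8, and the two carbons of the double bond are neighbours, so one new link at each end of the chain closes a ring. Which end goes to which? The product as drawn is `CN(C)C(=O)[C@@:6]1(C)[NH:8][N:4]=[CH:2][CH2:3]1`. It has C3 bonded to C2 and C6 bonded to N8, which places N8 on the carbon with the methyl and dimethylamide groups and puts the methylene C3 next to C2. Two bonds form in the same step, C2-C3 and N8-C6. C2-N4 drops from a triple to a double bond, and C3-C6 drops to a single bond. The product has a five-membered ring of C2, C3, C6, N8 and N4, and its formal charges are gone. C6 now carries four different groups and is drawn in one configuration, while N8 and C2 each still hold one hydrogen. At the saddle point, the reacting atoms form a ring of five atoms.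

No structure was relaxed in a solvent: each number there rests on single points at the gas-phase geometries and is set against the gas phase; energies are electronic, at B3LYP-D3(BJ)/def2-SVP, the barrier counted from the complex of the two partners; 0.5 kcal/mol or less counts as about the same. For this step the calculation gives a barrier of 13.6 kcal/mol in the gas phase. The conductor-like model raises the barrier by 1.8 kcal/mol in acetonitrile and raises it by 1.0 kcal/mol in toluene. SMD raises the barrier by 1.7 kcal/mol in acetonitrile and raises it by 0.7 kcal/mol in toluene. Which of the two continuum models is used, the conductor-like one or SMD, moves the barrier by no more than 0.5 kcal/mol for either solvent. By charge is meant the IAO charge. The labelled atoms are C2, N4 and N8 of the three-atom chain and C3 and C6 of the double bond: C2-C3 and N8-C6 are the new bonds, C2-N4 drops from a triple to a double bond, and C3-C6 drops to a single bond. Signs aside, the labelled atoms bear 0.18 e less charge at the transition state than at the reactant end of the path. Of every 100 steps computed alike whose labelled atoms bear over 0.10 e less charge, signs aside, at the transition state, acetonitrile in the conductor-like model lowers the barrier in 31, leaves it about the same in 35 and raises it in 34: this step is one of the 34 with the higher barrier; in SMD acetonitrile raises this step's barrier.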